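Start with the groups on and next to the reacting atoms in `C[C:6](=[O:9])[C:5](c1cccnc1)=[C:3]=[O:10].C[C:7]#[CH:1]>>C[c:6]1[o:9][c:7](C)[cH:1][c:3](=[O:10])[c:5]1-c1cccnc1`. As drawn, from left to right, this step is a [4+2] cycloaddition of an alpha-oxoketene with an alkyne to a 4H-pyran-4-one. In `C[C:6](=[O:9])[C:5](c1cccnc1)=[C:3]=[O:10]`, C5, C3 and O10 make up the ketene unit, with C5 double-bonded to C3 and C3 double-bonded to O10. C5 carries two groups. One is a pyridine ring, joined through a ring carbon that has one further ring carbon between it and the ring nitrogen. The other is an acetyl group, in which C6 bears a methyl group and is double-bonded to O9. Read along the chain, O9, C6, C5 and C3 form the four-atom piece of the cycloaddition. The two-atom piece comes from `C[C:7]#[CH:1]`, where C7 and C1 share a triple bond. C7 bears a methyl group and C1 bears a hydrogen.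

Two bonds form between the molecules. O9-C7 joins the ketone oxygen to the alkyne carbon with the methyl group, and C3-C1 joins the central ketene carbon to the alkyne carbon with the hydrogen. Inside the oxoketene, O9-C6 drops to a single bond, C5-C3 drops to a single bond, and C6-C5 rises to a double bond. C7-C1 drops to a double bond. The product, `C[c:6]1[o:9][c:7](C)[cH:1][c:3](=[O:10])[c:5]1-c1cccnc1`, holds one new six-membered ring, with O9 as its ring oxygen and C3 as its carbonyl carbon, bearing O10. Methyl groups now stand on C6 and C7, the two neighbours of O9, the pyridine ring stands on C5, and C1 bears its hydrogen.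

Both barriers are electronic energies in the gas phase, counted from the separated molecules, on geometries from B3LYP-D3(BJ)/def2-SVP. This step's barrier is 20.7 kcal/mol at B3LYP/def2-SVP and 14.4 kcal/mol at B3LYP-D3(BJ)/def2-SVP: it moves by -6.3 kcal/mol. Eight of ten of the 47 steps of its class computed alike show a move between -7.9 kcal/mol and -5.5 kcal/mol, with a median of -5.9 kcal/mol: this step lies inside that span. For a next step of this class computed alike: add the class's median to the barrier at B3LYP/def2-SVP and allow for 2.0 kcal/mol: so near the sum came to the barrier at B3LYP-D3(BJ)/def2-SVP in eight of ten or more of these steps. This step's own sum, 14.8 kcal/mol, misses its barrier at B3LYP-D3(BJ)/def2-SVP by 0.4 kcal/mol: within the allowance.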